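`C[S:1]Cc1cc(F)cc(F)c1.CO[CH2:2][Br:5]`

The bonds to keep an eye on are S1-C2 and C2-Br5, in this reaction: `C[S:1]Cc1cc(F)cc(F)c1.CO[CH2:2][Br:5]>>CO[CH2:2][S@@+:1](C)Cc1cc(F)cc(F)c1.[Br-:5]`. The step drawn here, read from left to right, is a bimolecular alkylation of a sulfide by an alkyl halide to a sulfonium salt. On the left, S1 is a neutral sulfur with two carbon neighbours: a methyl group and a methylene that carries a benzene ring with two fluorine atoms. C2 is a methylene bonded to the oxygen of a methoxy group and to Br5. On the right, S1 has three carbon neighbours and a positive formal charge, and Br5 stands alone as bromide with a negative formal charge. So S1-C2 forms and C2-Br5 breaks in the same step, and two neutral molecules become a pair of ions.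

A chemist planning this wants one figure for the height of the pass between those two sides. How high is it? Does it stay put when the bare electronic energy gives way to enthalpy or free energy? What happens to it when the low modes are handled another way, or when the standard state changes? And where does the step end up?

Energies are given in electronic energy at ωB97M-V/def2-TZVP//B3LYP-D3(BJ)/ma-def2-SVP (with p functions on hydrogen) in a conductor-like polarizable continuum model of acetonitrile, unless something else is named, and a barrier is counted from the separated molecules; the geometries were optimised in that medium too. The calculation opens with a barrier in electronic energy above the separated molecules at ωB97M-V/def2-TZVP//B3LYP-D3(BJ)/ma-def2-SVP (with p functions on hydrogen) in a conductor-like polarizable continuum model of acetonitrile that comes to 7.0 kcal/mol. The same saddle point can now be read in one kind of energy after another. Zero-point energy is the next term, and here the step has a barrier in electronic energy with zero-point energy above the separated molecules at ωB97M-V/def2-TZVP//B3LYP-D3(BJ)/ma-def2-SVP (with p functions on hydrogen) in a conductor-like polarizable continuum model of acetonitrile that comes to 7.3 kcal/mol.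

The enthalpy of activation is the heat taken up at constant pressure in going from the reactants to the transition state. For this step the computed value is a barrier in enthalpy above the separated molecules at ωB97M-V/def2-TZVP//B3LYP-D3(BJ)/ma-def2-SVP (with p functions on hydrogen) in a conductor-like polarizable continuum model of acetonitrile that comes to 7.8 kcal/mol.

The free energy comes in four versions here: two treatments of the low modes, each at two standard states. For the harmonic version the calculation puts down a barrier in free energy (harmonic, 1 atm) above the separated molecules at ωB97M-V/def2-TZVP//B3LYP-D3(BJ)/ma-def2-SVP (with p functions on hydrogen) in a conductor-like polarizable continuum model of acetonitrile that comes to 17.7 kcal/mol. Set against the bare figure, going from electronic energy to free energy (harmonic, 1 atm) at B3LYP-D3(BJ)/ma-def2-SVP (with p functions on hydrogen) in a conductor-like polarizable continuum model of acetonitrile raises the barrier, counted from the separated molecules, by 10.7 kcal/mol. With the low modes treated after Grimme, the reading is a barrier in free energy (low modes after Grimme, 1 atm) above the separated molecules at ωB97M-V/def2-TZVP//B3LYP-D3(BJ)/ma-def2-SVP (with p functions on hydrogen) in a conductor-like polarizable continuum model of acetonitrile that comes to 20.0 kcal/mol.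

The standard state is the last thing to change. Switching to a concentration standard state brings a barrier in free energy (harmonic, 1 M) above the separated molecules at ωB97M-V/def2-TZVP//B3LYP-D3(BJ)/ma-def2-SVP (with p functions on hydrogen) in a conductor-like polarizable continuum model of acetonitrile that comes to 15.8 kcal/mol. The Grimme treatment on that same standard state has a barrier in free energy (low modes after Grimme, 1 M) above the separated molecules at ωB97M-V/def2-TZVP//B3LYP-D3(BJ)/ma-def2-SVP (with p functions on hydrogen) in a conductor-like polarizable continuum model of acetonitrile that comes to 18.1 kcal/mol.

That leaves the other side of the reaction, with S1 bonded to three carbons and bromide set free. The step shows a reaction energy of -3.8 kcal/mol in electronic energy between the minima at the two ends of the path at B3LYP-D3(BJ)/ma-def2-SVP (with p functions on hydrogen) in a conductor-like polarizable continuum model of acetonitrile. The calculation finds a reaction energy of -3.7 kcal/mol in electronic energy between the minima at the two ends of the path at ωB97M-V/def2-TZVP//B3LYP-D3(BJ)/ma-def2-SVP (with p functions on hydrogen) in a conductor-like polarizable continuum model of acetonitrile.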